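`COC/[CH:4]=[CH:2]/[CH:9]=[CH2:1].C=C[CH:3]=[O:8]>>C=C[C@@H:3]1[C@H:4](COC)[CH:2]=[CH:9][CH2:1][O:8]1`

`CS(=O)(=O)/[CH:4]=[CH:2]/[CH:9]=[CH2:1].C=C[CH:3]=[O:8]>>C=C[C@@H:3]1[C@H:4](S(C)(=O)=O)[CH:2]=[CH:9][CH2:1][O:8]1`

Taken from left to right as drawn, each of the two reactions is a hetero-Diels-Alder reaction of a diene with a heterodienophile.

One group is the single change between the two structures: the methoxymethyl member has a methoxymethyl group where the methylsulfonyl member has a methylsulfonyl group. The first is attached through its methylene carbon, the second through sulfur. Each left-hand side holds two molecules. One is an open chain of four carbons, C4, C2, C9 and C1, with double bonds at C4-C2 and C9-C1; the changed group stands on the end carbon C4, and C1 is a bare methylene end. The other is an aldehyde with its double bond at C3-O8 and a vinyl group on C3. Each right-hand side holds one molecule, a six-membered ring of five carbons and one oxygen, running C3, C4, C2, C9, C1, O8. In both members the bond changes are the same. C4-C3 and C1-O8 are new bonds. C4-C2, C9-C1 and C3-O8 each drop to a single bond, and C2-C9 rises to a double bond. C4 is one of the atoms whose bonds change, so on both sides the changed group sits directly on such an atom.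

A difference of 1.0 kcal/mol or less is too close to call; above that, the lower reaction energy is the more negative or less positive one; the reaction energies compared are electronic ones, for the gas phase; both reaction energies are defined alike: the difference between the separate, relaxed molecules of the two sides, with the left-hand side subtracted; the structures of reactants and products were optimised once, at B3LYP-D3(BJ)/def2-SVP, and both levels use them.

The methoxymethyl member has a reaction energy of -20.8 kcal/mol at B3LYP-D3(BJ)/def2-SVP, the methylsulfonyl member one of -28.1 kcal/mol; the methylsulfonyl member's reaction energy is the lower of the two, by 7.3 kcal/mol.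

For the reaction energy at ωB97M-V/def2-TZVP the calculation returns -22.3 kcal/mol for the methoxymethyl member and -25.9 kcal/mol for the methylsulfonyl member: the methylsulfonyl member is lower in reaction energy by 3.6 kcal/mol.

The methylsulfonyl member's reaction energy less the methoxymethyl member's equals the energy of an exchange on paper, in which the methylsulfonyl member's reaction runs forwards and the methoxymethyl member's backwards.

On going from B3LYP-D3(BJ)/def2-SVP to ωB97M-V/def2-TZVP the reaction energy of the methoxymethyl member shifts by -1.5 kcal/mol, the one of the methylsulfonyl member by +2.2 kcal/mol; that takes the difference from -7.3 kcal/mol to -3.6 kcal/mol: a change of 3.7 kcal/mol.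

Within the class (1,499 counted pairs from 1,358 reactions), this change of level shifts a reaction energy by 1.3 kcal/mol and the difference within a pair by 0.5 kcal/mol, median sizes; in eight pairs out of ten the difference changes by at most 1.3 kcal/mol; of 1,075 pairs with a lower member at B3LYP-D3(BJ)/def2-SVP, that member is still the lower at ωB97M-V/def2-TZVP in 960, the other one in 2, and the call is too close in 113; the pairs counted for the class include this pair.

If a pair is a new one of this class, the difference at B3LYP-D3(BJ)/def2-SVP is kept as the estimate at ωB97M-V/def2-TZVP, with 1.3 kcal/mol either way covering eight cases out of ten; in 960 of the 1,075 ranked pairs the lower member stays the same; a difference changes by 0.5 kcal/mol in the median, a reaction energy on its own shifts by 1.3 kcal/mol: at least twice as much; whether either level is right in itself, these counts do not say.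

Carried over unchanged, this pair's difference would be off by 3.7 kcal/mol, outside the 1.3 kcal/mol allowed; at B3LYP-D3(BJ)/def2-SVP as at ωB97M-V/def2-TZVP, the lower reaction energy belongs to the methylsulfonyl member.

How often such an estimate holds was counted on some computed cases of the class; for further cases it may hold less often.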